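The bonds to make and break stand in `C1CCC(/[CH:1]=[CH:3]\[CH2:6][O:2][C:4]#[N:9])C1>>C1CCC([C@@H:1]([N:9]=[C:4]=[O:2])[CH:3]=[CH2:6])C1`. N9-C1 forms. O2-C6 breaks. As drawn, from left to right, this step is a [3,3]-sigmatropic rearrangement of an allylic cyanate or thiocyanate to an isocyanate or isothiocyanate. The reactant is a cyanate. C6, a methylene carbon, is bonded to O2, O2 to C4, and C4 to N9 by a triple bond. On its other side C6 is bonded to C3, and C3 has a double bond to C1, drawn cis, with C6 and a cyclopentyl ring on the same side. C1 and C3 each carry one hydrogen. The six atoms N9, C4, O2, C6, C3 and C1 form an open chain in the reactant, and the new bond joins its two ends. The product is an isocyanate with its nitrogen, N9, on C1. C3-C1 drops to a single bond. C6-C3 rises to a double bond, and C6 becomes the methylene end of a vinyl group. C4-O2 rises to a double bond, and O2 is bonded to C4 alone. N9-C4 is a double bond on the product side. C1 bears four different groups in the product: hydrogen, the cyclopentyl ring, N9 and the vinyl group. The drawing gives it one configuration, and the reactant has no such centre. A reaction energy is the difference between the reactant and the product, each at its lowest located minimum; one set of geometries, optimised at B3LYP-D3(BJ)/def2-SVP, serves both levels; the comparison is of electronic energies in the gas phase. This step's reaction energy reads -30.2 kcal/mol at B3LYP-D3(BJ)/def2-SVP and -27.0 kcal/mol at ωB97M-V/def2-TZVP, a shift of +3.2 kcal/mol. In this class, with 378 steps counted, the same change of level shifts the reaction energy by +5.6 kcal/mol in the median, by +2.3 kcal/mol to +8.8 kcal/mol in eight of ten; this step is among those counted and lies inside that span. On a further step of the class, add 5.6 kcal/mol to its reaction energy at B3LYP-D3(BJ)/def2-SVP to estimate the one at ωB97M-V/def2-TZVP; the margin is 3.3 kcal/mol (how far the span above reaches from its median); such a margin covers the move from one level to the other and says nothing of the error left at the second. This step by the rule: -30.2 kcal/mol plus 5.6 kcal/mol comes to -24.6 kcal/mol, where ωB97M-V/def2-TZVP gives -27.0 kcal/mol, a gap of 2.4 kcal/mol, inside the margin.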